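Where on its path does the saddle point of the step `O=[S:7]1(=O)[CH2:10][CH:3]=[CH:4][CH:1]=[C:9](c2cccc(Cl)c2)[CH2:2]1>>O=[S:7]=O.Clc1cccc([C:9](/[CH:1]=[CH:4]\[CH:3]=[CH2:10])=[CH2:2])c1` lie, and where does that place it among steps of its class?

The bonds to be broken are C10-S7 and C2-S7, and no pair of atoms that stands unbonded in the reactant has a bond to make. The step drawn here, read from left to right, is a cheletropic loss of sulfur dioxide from a 2,7-dihydrothiepine 1,1-dioxide to a hexa-1,3,5-triene whose middle double bond is cis along the chain.

The reactant `O=[S:7]1(=O)[CH2:10][CH:3]=[CH:4][CH:1]=[C:9](c2cccc(Cl)c2)[CH2:2]1` is a seven-membered ring of six carbons and one sulfur, in the ring order S7, C10, C3, C4, C1, C9, C2. S7 carries two oxygens, each doubly bonded, and its two ring neighbours, C10 and C2, are both methylene carbons. C3-C4 and C1-C9 are the two ring double bonds, joined by the single bond C4-C1. C3, C4 and C1 each carry one hydrogen. C9 carries the one substituent on the carbon frame, a benzene ring with a chlorine meta to its point of attachment. That places the aryl group on the carbon next to C2, one of the two carbons that lose sulfur. The other such carbon, C10, has C3 as its neighbour, and C3 bears a hydrogen alone. The two breaking bonds thus differ in their surroundings as drawn.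

The products are `O=[S:7]=O`, sulfur dioxide, which holds S7 and its two oxygens, and the triene `Clc1cccc([C:9](/[CH:1]=[CH:4]\[CH:3]=[CH2:10])=[CH2:2])c1`. Its chain runs C2, C9, C1, C4, C3, C10. All six carbons of the ring stay bonded in this one open chain, and the ring comes apart at S7 alone. Reading the two drawings side by side gives the rest of the account. C10-C3 rises to a double bond. C4-C1 rises to a double bond. C9-C2 rises to a double bond. C3-C4 drops to a single bond, and C1-C9 drops to a single bond. C2 and C10 end as methylene termini, each with its two hydrogens, and the aryl group stays on C9, now the inner carbon of the C9-C2 double bond. C4-C1 is the middle double bond of the chain, with C9 and C3 cis across it.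

A bond's progress is the share made of its change in Wiberg bond order from end to end of the path; the energies, electronic, in the gas phase, at B3LYP-D3(BJ)/def2-SVP, count from the minimum at the reactant end of the path. The step has a barrier of 21.2 kcal/mol and a reaction energy of +10.5 kcal/mol. The saddle point in numbers: C10-S7 2.56 Å (bond order 0.18) and C2-S7 2.21 Å (bond order 0.37). There the two breaking bonds have come 65% of their way on the mean; in its class, 106 steps computed alike, the median is 64% and eight of ten lie between 59% and 67%: this step lies inside that span. These steps split at their median reaction energy, +12.3 kcal/mol: the less uphill half has its saddle points at a median of 63%, the other half at 65%: 2 points apart, the less uphill half the less far along, but step by step the tie is weak (a correlation of +0.47 between reaction energy and progress; under +0.50): in this class the two halves do not part clearly; this step is of the less uphill half. Its class beside two others computed alike, in the order of their median reaction energies; each gives that median and the median of how far the bonds have come at the saddle points: 131 steps of the kind a 1,3-dipolar cycloaddition of an azomethine ylide to an alkyne: -67.7 kcal/mol, 20%; 176 steps of the kind a six-electron ring closure of a dienylketene to a cyclohexa-2,4-dienone: -29.4 kcal/mol, 26%; this step's own class, 106 steps: +12.3 kcal/mol, 64%. A next step of this step's class has 5 points to allow for around the class's median: eight of ten or more of its steps keep within that. With the geometries unchanged, a better level, ωB97M-V/def2-TZVP, gives this step a barrier of 38.1 kcal/mol and a reaction energy of +21.2 kcal/mol. At ωB97M-V/def2-TZVP the median reaction energy for this step's class would be about +22 kcal/mol in place of +12.3 kcal/mol.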